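How does this ring come apart, and how high is the climb on the way?

Good question, and the place to begin is the drawing itself. Here is the reaction, with its reacting atoms labelled: `CC[C@:6]1(C=O)[CH2:4][C:5](=O)[O:1]1>>CC[C:6](C=O)=[O:1].O=[C:5]=[CH2:4]`. The reactant on the left holds a four-membered ring. Walk round it and you meet C6, C4, C5 and O1, in that order. C6 is a quaternary carbon: it bears an ethyl group and a formyl group, and it is bonded to O1 and C4. C4 is a plain methylene that links C6 to C5. C5 carries a carbonyl oxygen and is bonded to O1, so C5 and O1 belong to the ester group of the ring. On the right stand two molecules: `CC[C:6](=[O:1])C=O`, which carries C6 and O1, and `[CH2:4]=[C:5]=O`, which carries C4 and C5.

Now compare the two sides. C4-C6 breaks and O1-C5 breaks. C4-C5 rises to a double bond, and C6-O1 rises to a double bond. The ethyl and formyl groups stay on C6.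

The step drawn here, read from left to right, is a [2+2] cycloreversion of a beta-lactone to a ketene and a carbonyl compound.

Let us hear what one would expect from the structures alone. The forecaster reasoned that stretching C4-C6 would build positive character at C6. It reasoned that the ring oxygen and the ethyl group should stabilise that character. The forecaster expected C4 to become part of an enolate-like fragment spread onto the ester carbonyl oxygen. The forecaster thought O1-C5 the stronger and more polarised bond. From this the forecaster concluded that C4-C6 would change before O1-C5. Even so, the path should run in one continuous stage. On the energy, the forecaster reasoned that opening the ring and making two stable unsaturated products should lower the barrier, and that the aldehyde on C6 should raise it slightly by destabilising the positive character there. The forecaster inferred a definite height from that balance. The forecaster expected the transition state near the middle of the path, since the products should lie below it and the bond breaking should be partly advanced.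

Now to the calculation. The level is B3LYP-D3(BJ)/def2-SVP in the gas phase and the energies are given in electronic energy, unless something else is named; a barrier is counted from the minimum at the reactant end of the path. The bond orders are of Wiberg's kind, in the IAO basis.

Take a point on the way up, and keep your eye on the two ring bonds: 27% into the stretch of the path in which the bonds change, the electronic energy at B3LYP-D3(BJ)/def2-SVP in the gas phase stands at 32.0 kcal/mol above the minimum at the reactant end of the path; C4-C6 is 1.90 Å long (bond order 0.78), O1-C5 is 1.43 Å long (0.89).

Next we want the top of the climb. Where does it sit? The transition state lies at 64% of the stretch of the path in which the bonds change. The blind forecast that the transition state would be central does not hold: judged by how far the bond changes have come, the transition state is late.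

How high is that top? The computed height is a barrier of 52.1 kcal/mol in electronic energy above the minimum at the reactant end of the path at B3LYP-D3(BJ)/def2-SVP in the gas phase. Right beside it stands a barrier of 57.2 kcal/mol in electronic energy above the minimum at the reactant end of the path at ωB97M-V/def2-TZVP//B3LYP-D3(BJ)/def2-SVP in the gas phase. Turning to the height itself: the blind forecast of 38.0 kcal/mol for the barrier in electronic energy above the minimum at the reactant end of the path at B3LYP-D3(BJ)/def2-SVP in the gas phase came out 14.1 kcal/mol too low.

Do the two ring bonds change together or one after the other? Each bond has its own mark on the path. C4-C6 reaches half of its change at 52% of the stretch of the path in which the bonds change. O1-C5 reaches half of its change at 59% of that stretch. The blind forecast that C4-C6 would change before O1-C5 along the path has the numbers leaning in its favour: they put C4-C6 ahead, though not by enough on every measure for a firm call.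

And the shape of the path as a whole? The forecast that the path would run in one stage holds: along the path the bonds change in one stage.

Past the top, the same two ring bonds are still what to watch: 76% into the stretch of the path in which the bonds change, the electronic energy at B3LYP-D3(BJ)/def2-SVP in the gas phase stands at 49.0 kcal/mol above the minimum at the reactant end of the path; C4-C6 is 2.42 Å long (bond order 0.15), O1-C5 is 1.95 Å long (0.24).

The point at 76% of that stretch is not the path's end: its energy stands 23.1 kcal/mol above the minimum at the product end of the path. The calculation gives a reaction energy in electronic energy between the minima at the two ends of the path at B3LYP-D3(BJ)/def2-SVP in the gas phase that comes to 25.9 kcal/mol.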